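In `c1cc[c:4]([O:8][C:6](C2CCCC2)=[S:1])cc1>>c1cc[c:4]([S:1][C:6](C2CCCC2)=[O:8])cc1`, C4-S1 has to be made and C4-O8 has to be broken. The step drawn here, read from left to right, is a 1,3 shift of an aryl group from oxygen to sulfur in O-aryl thiono compounds. The reactant is built around C6, a carbon with three neighbours: S1, joined to it by a double bond, O8, joined to it by a single bond, and one carbon of a saturated five-membered ring, the cyclopentyl group. S1 is a terminal atom, with the double bond to C6 as its sole bond. O8 is a bridge with two single bonds, one to C6 and one to C4. C4 is one of the six carbons of an unsubstituted phenyl ring and bears no hydrogen, its other two neighbours being ring carbons. The molecule is neutral, and no atom carries a formal charge. The atoms O8, C6 and S1 make a chain of three, and the aryl group stands on its oxygen end. In the product C4-S1 is the new bond and C4-O8 is lost; O8-C6 rises to a double bond and C6-S1 drops to a single bond. O8 is now the terminal atom, bearing C6 alone, while S1 bridges C6 and C4. In this class one molecule passes through the saddle point; level, geometries and harmonic frequencies: B3LYP-D3(BJ)/def2-SVP; an ideal gas, 298.15 K, 1 atm; barriers count from the reactant at its lowest located minimum. A free energy of activation holds more than the electronic barrier: the changes in zero-point energy and thermal enthalpy, and the entropy change times minus the temperature. In electronic energy the barrier is 41.9 kcal/mol, in free energy 40.3 kcal/mol: this step's correction comes to -1.6 kcal/mol. 253 steps of the class are counted: their median correction is -1.1 kcal/mol, and four of five run from -1.8 kcal/mol to -0.4 kcal/mol; this step's correction lies inside that range. An estimate for a further step of the class: its electronic barrier with 1.1 kcal/mol taken off, give or take 0.7 kcal/mol; at least four counted steps in five bear that out. Tried on this step: 41.9 kcal/mol with 1.1 kcal/mol taken off comes to 40.8 kcal/mol; the calculation gives 40.3 kcal/mol: 0.5 kcal/mol off, inside the margin.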